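Two new bonds have to be made in `CCC/[C:1](C)=[S+:5]/[O-:7].C[C:4]#[C:3]CC#N>>CCC[C@@:1]1(C)[S:5][O:7][C:4](C)=[C:3]1CC#N`: C1-C3 and O7-C4. In the drawing, C1-S5 drops to a single bond and the triple bond C3-C4 drops to a double bond. As drawn, from left to right, this step is a 1,3-dipolar cycloaddition of a sulfine (a thiocarbonyl oxide) to an alkyne.

The sulfine `CCC/[C:1](C)=[S+:5]/[O-:7]` has C1 as its carbon end: C1 carries a methyl group and a propyl group and is double-bonded to S5, which bears a formal positive charge. S5 is in turn bonded to O7, which bears a formal negative charge, so the chain C1, S5, O7 offers two ends to the other partner. The alkyne `C[C:4]#[C:3]CC#N` has C4 carrying a methyl group and C3 carrying a methylene group that ends in the cyano group. C1 is drawn to join C3, and O7 to join C4, so the methyl-bearing alkyne carbon ends up on oxygen and the other alkyne carbon on the carbon that holds the methyl and propyl groups. The product `CCC[C@@:1]1(C)[S:5][O:7][C:4](C)=[C:3]1CC#N` contains a ring of five atoms, C1, S5, O7, C4 and C3, in which S5 and O7 carry no formal charge. C3 keeps its side chain, C4 its methyl group, and C1 is a stereocentre.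

What the drawing leaves open is the energy of the way from these structures to that ring. What follows is electronic energy at B3LYP-D3(BJ)/def2-SVP in the gas phase wherever nothing else is named, with each barrier counted from the complex of the two partners. Bond orders are Wiberg bond orders in the IAO basis.

The atoms to watch are C1 and C3 in one new bond, and O7 and C4 in the other. At 1% of the stretch of the path in which the bonds change the electronic energy at B3LYP-D3(BJ)/def2-SVP in the gas phase is 14.0 kcal/mol above the complex of the two partners, with C1-C3 at 2.69 Å (bond order 0.05), O7-C4 at 2.53 Å (0.06).

Where does the transition state lie? The transition state comes at 39% of the stretch of the path in which the bonds change. How high does it stand? The calculation gives a barrier of 24.8 kcal/mol in electronic energy above the complex of the two partners at B3LYP-D3(BJ)/def2-SVP in the gas phase. Beside it stands a barrier of 31.6 kcal/mol in electronic energy above the complex of the two partners at ωB97M-V/def2-TZVP//B3LYP-D3(BJ)/def2-SVP in the gas phase. How far have the two forming bonds come there? The two forming bonds have made 31% of their change in bond order at the transition state, on average: by that measure (under 40% early, over 60% late) it is early; where it lies on the way, in per cent of the stretch, is another measure. The path runs in one stage.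

Attention returns to C1-C3 and O7-C4. At 96% of the stretch of the path in which the bonds change the electronic energy at B3LYP-D3(BJ)/def2-SVP in the gas phase is 28.3 kcal/mol below the complex of the two partners, with C1-C3 at 1.66 Å (bond order 0.93), O7-C4 at 1.43 Å (0.99). The point at 96% of that stretch is not the path's end: its energy stands 20.5 kcal/mol above the minimum at the product end of the path. The step has a reaction energy of -48.8 kcal/mol in electronic energy between the minima at the two ends of the path at B3LYP-D3(BJ)/def2-SVP in the gas phase. A basis as small as def2-SVP describes oxidised sulfur poorly. B3LYP-D3(BJ)/def2-SVP puts this step's reaction energy too low: on the same geometries ωB97M-V/def2-TZVP gives -41.7 kcal/mol.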